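`[CH:2]#[N+:7][CH2-:6].COc1ccc(C[C:1]#[CH:8])cc1`

Two bonds, C2-C8 and C6-C1, have to be made in `[CH:2]#[N+:7][CH2-:6].COc1ccc(C[C:1]#[CH:8])cc1>>COc1ccc(C[C:1]2=[CH:8][CH:2]=[N:7][CH2:6]2)cc1`, and none broken: what does this step look like, and how far does its barrier depend on the kind of calculation?

The step drawn here, read from left to right, is a 1,3-dipolar cycloaddition of a nitrile ylide to an alkyne.

Let us take the partners one at a time. The ylide is `[CH:2]#[N+:7][CH2-:6]`, a chain of three heavy atoms. Its end carbon C2 bears one hydrogen and is joined to N7 by a triple bond. N7 carries the formal positive charge, has no substituent of its own, and is joined by a single bond to C6, a methylene end that carries the formal negative charge. The ylide therefore offers two carbon ends, C2 and C6, with N7 between them.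

The alkyne is `COc1ccc(C[C:1]#[CH:8])cc1`, and its triple bond is C8-C1. C8 is the terminal carbon and bears one hydrogen. C1 bears a methylene group, and that methylene links it to a benzene ring with a methoxy group in the para position. As drawn, the hydrogen-bearing end C2 of the ylide joins the hydrogen-bearing carbon C8, and the methylene end C6 joins the substituted carbon C1.

The product is `COc1ccc(C[C:1]2=[CH:8][CH:2]=[N:7][CH2:6]2)cc1`, and what is new in it is a five-membered ring of four carbons and one nitrogen. In that ring C8-C1 is a double bond, with the hydrogen on C8 and the methoxybenzyl group on C1. C2 keeps its hydrogen and has a double bond to N7, C6 is a ring methylene between N7 and C1, and the formal charges of the ylide are gone.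

On geometries from B3LYP-D3(BJ)/def2-SVP throughout: electronic energies in the gas phase, with barriers from the separated molecules.

At B3LYP/def2-SVP this step's barrier is 12.7 kcal/mol, at B3LYP-D3(BJ)/def2-SVP 6.3 kcal/mol: a move by -6.4 kcal/mol.

Its class, 50 steps computed alike, has a median of -6.4 kcal/mol for that change, with eight of ten from -11.5 kcal/mol to -5.5 kcal/mol: this step lies inside that span.

In eight of ten or more of these steps the class's median, added to the barrier at B3LYP/def2-SVP, gave the barrier at B3LYP-D3(BJ)/def2-SVP to within 5.1 kcal/mol: on a next step of the class computed alike allow for that much.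

For this step the sum is 6.3 kcal/mol and the barrier at B3LYP-D3(BJ)/def2-SVP 6.3 kcal/mol: 0.0 kcal/mol apart, within the allowance; without the median added the miss is 6.4 kcal/mol; this step is one of the 50 steps counted.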